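Start with what the forecaster had. It had the structures, the bonds that change, the level and the medium. It had no number of the calculation. I take the same seat for now and read the reaction: `C[N:6](O)[CH2:4][CH2:9][C:1](N)=O>>[CH2:9]=[CH2:4].C[N:6](O)[C:1](N)=O`.

I go through it atom by atom. N6 carries a methyl group, a hydroxyl group and C4. C4 is joined to C9, and C9 is joined to C1, the amide carbon. On the right stand `[CH2:9]=[CH2:4]` and `C[N:6](O)[C:1](N)=O`, and in the second of these N6 is bonded to C1. So N6-C1 forms. C9-C1 breaks. C4-N6 breaks. C4-C9 rises to a double bond. The reacting atoms N6, C4, C9 and C1 make a ring of four atoms at the transition state.

Now the forecaster's line of thought. The forecaster reasoned that a four-centre shuffle of this kind would be a poor thermal pathway. It reasoned that N6 should attack the carbonyl carbon as a nucleophile, and that the carbonyl oxygen should take up charge. The forecaster argued that two sigma bonds would have to be largely broken before the new bonds were in place. The four-membered array should force poor orbital overlap. The forecaster concluded that all this should set the height of the barrier.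

The same reasoning went on to the shape of the saddle point. The forecaster reasoned that trading two sigma bonds for one sigma bond and a pi bond would leave the reaction uphill. A transition state on such a path should resemble the products, with both breaking bonds already long. The forecaster expected C4-N6 to stretch with help from the new bond at nitrogen. C9-C1 should stretch in a similar way and a little further, because carbon-carbon bonds would start out longer. The forecaster concluded that the transition state would be late.

Now I turn to the calculation. I need a scale for energies. Energies are given in electronic energy at ωB97M-V/def2-TZVP//B3LYP-D3(BJ)/def2-SVP in the gas phase, unless something else is named, and a barrier is counted from the minimum at the reactant end of the path. I fix the overall balance now: the calculation has a reaction energy in electronic energy between the minima at the two ends of the path at ωB97M-V/def2-TZVP//B3LYP-D3(BJ)/def2-SVP in the gas phase that comes to 19.1 kcal/mol. Then the climb itself. The computed path has a 71.8 kcal/mol barrier in electronic energy above the minimum at the reactant end of the path at ωB97M-V/def2-TZVP//B3LYP-D3(BJ)/def2-SVP in the gas phase. The blind forecast of 62.0 kcal/mol for the barrier in electronic energy above the minimum at the reactant end of the path at ωB97M-V/def2-TZVP//B3LYP-D3(BJ)/def2-SVP in the gas phase lies 9.8 kcal/mol under the calculated value.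

I commit to that and go to the geometry. I take C9-C1 now. The optimised structures give C9-C1 at 1.52 Å at the reactant end of the path and C9-C1 at 2.16 Å at the transition state. The forecast of 2.15 Å for C9-C1 is 0.01 Å shorter than the calculated value and counts as a hit.

Now the bond between C4 and N6. The path starts with C4-N6 at 1.45 Å at the reactant end of the path and reaches C4-N6 at 1.90 Å at the transition state. The forecast of 2.10 Å for C4-N6 is 0.20 Å longer than the calculated value.

The forming bond comes next, with N6-C1 at 1.57 Å. The far end of the path has N6-C1 at 1.38 Å at the product end of the path.

What kind of path is this? The path runs in one stage. I want charges and bond orders, so I define them: bond orders are Wiberg bond orders in the IAO basis and charges are IAO charges, at B3LYP-D3(BJ)/def2-SVP. I look at C9 for charge: -0.29 e on C9 at the reactant end of the path, then -0.47 e on C9 at the transition state. The other pair I want is -0.09 e on N6 at the reactant end of the path and 0.03 e on N6 at the transition state.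

Bond orders next. The saddle point carries N6-C1 with a bond order of 0.79, C9-C1 with a bond order of 0.33 and C4-N6 with a bond order of 0.47. The bond order of C4-N6 at the transition state, 0.47, is larger than that of C9-C1, 0.33. The carbon-carbon bond that stays shows C4-C9 with a bond order of 1.36 at the transition state.

How far has each bond come? Bond by bond, N6-C1 stands at 69% of its change in bond order; C9-C1 stands at 65% of its change in bond order; C4-N6 stands at 53% of its change in bond order. Across the set, the three forming and breaking bonds have made 62% of their change in bond order on average, with a synchronicity of 0.93 at the transition state.

Where does that place the saddle point on the path? The blind forecast that the transition state would be late holds: the saddle point is late.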